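`CS(=O)(=O)[N:7]=[N+:4]=[N-:2].CCCC[C:9]#[CH:6]`

Read from the drawn structures, the azide nitrogen N7 carries a methylsulfonyl group, N4 is the central nitrogen and N2 is the bare terminal one. In the alkyne, C9 bears a butyl chain and C6 bears a hydrogen. The reaction as drawn is `CS(=O)(=O)[N:7]=[N+:4]=[N-:2].CCCC[C:9]#[CH:6]>>CCCC[c:9]1[n:7](S(C)(=O)=O)[n:4][n:2][cH:6]1`. As drawn, from left to right, this step is a 1,3-dipolar cycloaddition of an azide to an alkyne. Two bonds form, N7-C9 and N2-C6. The product carries a five-membered ring in which C9 is bonded to N7.

From these structures the forecaster reasoned that the electron-withdrawing sulfonyl group would make N2 the most electrophilic site. It expected C6 to carry the larger filled-orbital coefficient, so that joining N2 to C6 would suit the polarization and the step should run faster than with a plain alkyl or aryl azide. The forecaster argued that an unactivated alkyne and a dipole bending at N4 would keep a barrier in place. The butyl group beside the sulfonyl-bearing nitrogen should offset the electronic benefit slightly. For the reaction energy, the forecaster reasoned that turning two pi bonds into two sigma bonds and gaining the new ring would release a great deal of energy. The sulfonyl group and the neighbouring ring substituents should trim that gain a little.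

For the height of the climb, what follows is electronic energy at ωB97M-V/def2-TZVP on geometries from B3LYP-D3(BJ)/def2-SVP in the gas phase, with each barrier counted from the separated molecules, wherever nothing else is named. The calculation has an 18.1 kcal/mol barrier at ωB97M-V/def2-TZVP//B3LYP-D3(BJ)/def2-SVP in the gas phase, in electronic energy, above the separated molecules. Concerning that barrier, the blind forecast of 23.0 kcal/mol for the barrier in electronic energy above the separated molecules at ωB97M-V/def2-TZVP//B3LYP-D3(BJ)/def2-SVP in the gas phase came out 4.9 kcal/mol too high.

The minimum at the reactant end of the path offers a second starting point. From that complex the calculation has a 22.8 kcal/mol barrier at ωB97M-V/def2-TZVP//B3LYP-D3(BJ)/def2-SVP in the gas phase, in electronic energy, above the complex of the two partners. The level of the geometries poses the same question of the two zeros. Counted from the complex of the two partners the barrier in electronic energy at B3LYP-D3(BJ)/def2-SVP in the gas phase is 8.5 kcal/mol higher than counted from the separated molecules. The depth of the complex is no sharp number here: in a double-zeta basis close partners borrow each other's basis functions, and that lowers both the complex and the transition state by a few kcal/mol against the separated molecules.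

Other levels on the same structures come next. Level after level on the same structures (the saddle point and the minima on both sides, from B3LYP-D3(BJ)/def2-SVP), the barrier in electronic energy above the separated molecules in the gas phase reads 10.4 kcal/mol at B3LYP-D3(BJ)/def2-SVP, 9.5 kcal/mol at B3LYP-D3(BJ)/6-31G(d), 21.1 kcal/mol at M06-2X/def2-TZVP, 10.9 kcal/mol at PBE0-D3(BJ)/def2-SVP and 18.1 kcal/mol at ωB97M-V/def2-TZVP. Taking the shifts one at a time, with B3LYP-D3(BJ)/def2-SVP as the reference, B3LYP-D3(BJ)/6-31G(d)//B3LYP-D3(BJ)/def2-SVP moves the barrier, counted from the separated molecules, by no more than 0.9 kcal/mol, in electronic energy in the gas phase: the two values count as about the same. In the next comparison, with B3LYP-D3(BJ)/def2-SVP as the reference, PBE0-D3(BJ)/def2-SVP//B3LYP-D3(BJ)/def2-SVP moves the barrier, counted from the separated molecules, by no more than 0.5 kcal/mol, in electronic energy in the gas phase: the two values count as about the same. In the third, with B3LYP-D3(BJ)/def2-SVP as the reference, M06-2X/def2-TZVP//B3LYP-D3(BJ)/def2-SVP gives a barrier, counted from the separated molecules, that is 10.7 kcal/mol higher, in electronic energy in the gas phase.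

Continuum media come last. Going from the gas phase to a conductor-like polarizable continuum model of acetonitrile at B3LYP-D3(BJ)/def2-SVP, in electronic energy, raises the barrier, counted from the separated molecules, by 2.8 kcal/mol; going from the gas phase to the SMD (solvation model based on density) continuum model of acetonitrile at B3LYP-D3(BJ)/def2-SVP, in electronic energy, raises the barrier, counted from the separated molecules, by 1.8 kcal/mol. The remaining solvent gives a pair of its own. Going from the gas phase to a conductor-like polarizable continuum model of toluene at B3LYP-D3(BJ)/def2-SVP, in electronic energy, raises the barrier, counted from the separated molecules, by 1.6 kcal/mol; going from the gas phase to the SMD (solvation model based on density) continuum model of toluene at B3LYP-D3(BJ)/def2-SVP, in electronic energy, moves the barrier, counted from the separated molecules, by 0.6 kcal/mol: the two values count as about the same.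

The step leads to the ring of the product. The two sides show a reaction energy of -66.6 kcal/mol at ωB97M-V/def2-TZVP//B3LYP-D3(BJ)/def2-SVP in the gas phase, in electronic energy, between the separate, relaxed molecules of the two sides. The blind forecast of -58.0 kcal/mol for the reaction energy in electronic energy between the separate, relaxed molecules of the two sides at ωB97M-V/def2-TZVP//B3LYP-D3(BJ)/def2-SVP in the gas phase came out 8.6 kcal/mol too high. The ends of the path show a reaction energy of -60.5 kcal/mol at ωB97M-V/def2-TZVP//B3LYP-D3(BJ)/def2-SVP in the gas phase, in electronic energy, between the minima at the two ends of the path. The level of the geometries shows a reaction energy of -60.2 kcal/mol at B3LYP-D3(BJ)/def2-SVP in the gas phase, in electronic energy, between the minima at the two ends of the path.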